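Let us start with what stands on the board. The reactant is `C/C(=C/N)CC=O`, with labels `C/[C:6](C[CH:8]=O)=[CH:5]/N`. C6 and C5 are joined by a double bond. C6 carries a methyl group and a methylene group, and that methylene group leads on to the aldehyde carbon C8, which bears the oxygen and the hydrogen H8. C5 carries the amino group and one hydrogen of its own. The product is `C[C:6]1([CH2:5]N)C[C:8]1=O`, a three-membered ring made of C6, the methylene carbon and C8, with the carbonyl oxygen still on C8 and an aminomethyl group hanging from C6.

Reading one drawing against the other, we can name the changes. C6-C8 forms and closes the ring. C8-H8 breaks. C5-H8 forms. C6-C5 drops to a single bond. The reacting atoms C6, C8, H8 and C5 make a ring of four atoms at the transition state.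

What would one say from the drawings alone? The forecaster reasoned that the amino group would push C6 onto the aldehyde carbon. It reasoned that this attack should leave C5 short of electrons and give H8 the character of a hydride. The forecaster concluded that the carbon-carbon bond should therefore change ahead of the loss of H8 from C8, and that the path would run in two stages over one transition state. The forecaster thought the small ring costly and the hydrogen shift awkward, so it expected a large barrier. It judged that the product would lie above the reactant, so the transition state should come late.

Now we walk along the path. Two conventions for the board: bond orders are Wiberg bond orders in the IAO basis, and energies are given in electronic energy at B3LYP-D3(BJ)/def2-SVP in the gas phase, unless something else is named, and a barrier is counted from the minimum at the reactant end of the path.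

We stop at a point near the reactant end and look at the three bonds around H8 and C8: at 23% of the stretch of the path in which the bonds change the electronic energy at B3LYP-D3(BJ)/def2-SVP in the gas phase is 35.9 kcal/mol above the minimum at the reactant end of the path, with C5-H8 at 2.24 Å (bond order 0.01), C6-C8 at 1.89 Å (0.29), C8-H8 at 1.13 Å (0.88).

Next we look for the top of the path, and we keep an eye on where H8 stands between its two carbons. There, at 68% of that stretch the energy is 70.4 kcal/mol, with C5-H8 at 1.56 Å (bond order 0.34), C6-C8 at 1.58 Å (0.74), C8-H8 at 1.33 Å (0.50). In the calculation the transition state lies at 68% of the stretch of the path in which the bonds change.

How do the two heavy atoms compare with the hydrogen on its way? The bond orders say that at the transition state, C8-H8 is less advanced than C6-C8, and likewise at the transition state, C6-C8 is further along than C5-H8. We can mark on the path where each bond passes its midpoint: C6-C8 is half changed at 46% of the stretch of the path in which the bonds change, while C8-H8 is half changed at 70% of that stretch. For the bond to the receiving carbon, C5-H8 is half changed at 72% of that stretch.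

With that on the board we can go through the blind forecast. As to the sequence, the blind forecast that C6-C8 would change before C8-H8 along the path holds: along the path C8-H8 lags behind C6-C8. The forecast that the path would run in two stages does not hold: the path has a single stage. On the place of the saddle point, the forecast that the transition state would be late does not hold: judged by how far the bond changes have come, the transition state is central.

That leaves the height. The path's own top amounts to a barrier of 70.4 kcal/mol in electronic energy above the minimum at the reactant end of the path at B3LYP-D3(BJ)/def2-SVP in the gas phase. A single-point energy on the same geometries yields a barrier of 73.0 kcal/mol in electronic energy above the minimum at the reactant end of the path at ωB97M-V/def2-TZVP//B3LYP-D3(BJ)/def2-SVP in the gas phase. For the height, then, the blind forecast of 48.0 kcal/mol for the barrier in electronic energy above the minimum at the reactant end of the path at B3LYP-D3(BJ)/def2-SVP in the gas phase lies 22.4 kcal/mol under the calculated value.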